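`CC[N:9]([SiH3:2])[C:6](C)=[O:5]>>CC/[N:9]=[C:6](\C)[O:5][SiH3:2]`

`C[C:6](=[O:5])[N:9](c1cccc(Cl)c1)[SiH3:2]>>C/[C:6]([O:5][SiH3:2])=[N:9]\c1cccc(Cl)c1`

The two reactions drawn here belong to one class: read from left to right, each is a 1,3-shift of a silyl group from nitrogen to oxygen.

One thing separates the two structures: the group on N9, which is ethyl in the ethyl member and 3-chlorophenyl in the 3-chlorophenyl member. The rest of the drawing is shared. Each starting molecule is an acetamide with a silyl group on its nitrogen. N9 carries three groups: the silyl group through Si2, the carbonyl carbon C6, and the varied group. C6 also holds a methyl group and is double-bonded to O5. In both reactions the new bond is Si2-O5, and the bond that breaks is Si2-N9. N9-C6 rises to a double bond and C6-O5 drops to a single bond. The varied group sits directly on a reacting atom, N9, whose bond to silicon is lost, and it stays on N9 from reactant to product. In the ethyl member, N9 is bonded to the methylene carbon of a two-carbon chain. In the 3-chlorophenyl member, N9 is bonded to a carbon of a benzene ring, and the chlorine stands on that ring meta to this carbon, away from the reacting atoms. In each product, C6 keeps its methyl group and is double-bonded to N9, and O5 carries the silyl group.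

Each structure is the one optimised at B3LYP-D3(BJ)/def2-SVP, whatever the level of its energy; for either member a barrier is the height above the reactant at its lowest located minimum; which barrier is the lower is said only for gaps over 1.0 kcal/mol; all barriers here are electronic energies in the gas phase. At M06-2X/def2-TZVP one finds a barrier of 12.6 kcal/mol for the ethyl member and of 11.0 kcal/mol for the 3-chlorophenyl member: the 3-chlorophenyl member has the lower one, by 1.6 kcal/mol. The ethyl member comes to a barrier of 11.3 kcal/mol at ωB97M-V/def2-TZVP, the 3-chlorophenyl member to one of 10.5 kcal/mol; at 0.8 kcal/mol apart the two are too close to call. Going from M06-2X/def2-TZVP to ωB97M-V/def2-TZVP, the barrier of the ethyl member moves by -1.3 kcal/mol, that of the 3-chlorophenyl member by -0.5 kcal/mol; with its sign, as the 3-chlorophenyl member's barrier less the ethyl member's, the gap reads -1.6 kcal/mol and then -0.8 kcal/mol: a move of 0.8 kcal/mol. Across 244 counted pairs of 171 reactions in this class, 1.3 kcal/mol is the median size of a barrier's move and 0.3 kcal/mol that of a gap's; eight of ten gaps move by 0.7 kcal/mol or less; of the 154 pairs whose gap is called at M06-2X/def2-TZVP, the order is kept at ωB97M-V/def2-TZVP by 135, turned round by none and too close to call for 19; the count holds this pair too. For a further pair of this class, carry the gap over from M06-2X/def2-TZVP to ωB97M-V/def2-TZVP unchanged and allow 0.7 kcal/mol, which covers eight cases of ten; a single barrier is another matter: its median move, 1.3 kcal/mol, is at least twice the gap's, 0.3 kcal/mol; none of these numbers says how accurate either level is. With 0.8 kcal/mol, the move of this pair's gap lies beyond the 0.7 kcal/mol that eight of ten keep; the order of the two is called at M06-2X/def2-TZVP and too close to call at ωB97M-V/def2-TZVP.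

How often such an estimate holds was counted on some computed cases of the class; for further cases it may hold less often.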